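Student: How does the bicycle `N#CC1=CC2NC12` open to `N#Cc1cc[nH]c1`, and where on the way does the energy peak?

Start with what the drawing shows. With labels the reactant is `N#C[C:8]1=[CH:1][CH:6]2N[CH:3]12`. A four-membered ring is made of C8, C1, C6 and C3. C8 carries the cyano group and is drawn with a double bond to C1. C3 and C6 are bonded to each other, and both are also bonded to the nitrogen, which carries a hydrogen, so a three-membered ring shares one edge with the four-membered one. In the product that shared edge is gone: C3-C6 breaks, and what remains is a five-membered ring running through C8, C1, C6, the nitrogen and C3, with the cyano group still on C8.

What would one expect from the structures alone? The forecaster reasoned that opening two small fused rings into a conjugated five-membered ring should release a great deal of energy. It reasoned that the cyano group and the nitrogen lone pair should steady the two carbons as they part. The forecaster thought that the small ring could not accommodate the twisting motion natural to such an opening, so that some barrier should remain. The forecaster concluded that a reaction with so much driving force should have an early transition state, and it expected one stage with no intermediate.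

Now follow the path from the reactant end. Two conventions come in here: what follows is electronic energy at B3LYP-D3(BJ)/def2-SVP in the gas phase wherever nothing else is named, with each barrier counted from the minimum at the reactant end of the path, and the bond orders are of Wiberg's kind, in the IAO basis. The thing to watch is the shared edge between the two rings, and at 24% of the stretch of the path in which the bonds change the electronic energy at B3LYP-D3(BJ)/def2-SVP in the gas phase is 13.2 kcal/mol above the minimum at the reactant end of the path, with C3-C6 at 1.64 Å (bond order 0.86).

Keep your eye on the same bond as the path goes on: at 91% of that stretch the energy is 34.5 kcal/mol, with C3-C6 at 1.96 Å (bond order 0.39). As to the saddle point, the transition state lies at 91% of the stretch of the path in which the bonds change. For the bond itself, C3-C6 reaches half of its change at 81% of that stretch.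

On the position of the saddle point, the blind forecast that the transition state would be early does not hold: judged by how far the bond changes have come, the transition state is late. The forecast that the path would run in one stage holds: along the path the bonds change in one stage.

That leaves the height of the climb. The path's own level yields a barrier in electronic energy above the minimum at the reactant end of the path at B3LYP-D3(BJ)/def2-SVP in the gas phase that comes to 34.5 kcal/mol. A single-point energy on the same geometries gives a barrier in electronic energy above the minimum at the reactant end of the path at ωB97M-V/def2-TZVP//B3LYP-D3(BJ)/def2-SVP in the gas phase that comes to 38.8 kcal/mol. As for the barrier height, the blind forecast of 22.0 kcal/mol for the barrier in electronic energy above the minimum at the reactant end of the path at B3LYP-D3(BJ)/def2-SVP in the gas phase came out 12.5 kcal/mol too low.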